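`C[C@@H:8]1[CH:4]=[C:6](C2OCCO2)[CH2:1][N:5]=[N:9]1`

The bonds C8-N9 and C1-N5, and with them C8-C4, C6-C1, N5-N9 and C4-C6, are the ones to watch in `C[C@@H:8]1[CH:4]=[C:6](C2OCCO2)[CH2:1][N:5]=[N:9]1>>C/[CH:8]=[CH:4]\[C:6](C1OCCO1)=[CH2:1].[N:5]#[N:9]`.

As drawn, from left to right, this step is a retro-Diels-Alder loss of dinitrogen from a 3,6-dihydropyridazine to a diene.

What is the reactant? `C[C@@H:8]1[CH:4]=[C:6](C2OCCO2)[CH2:1][N:5]=[N:9]1` is a six-membered ring with two neighbouring nitrogen atoms joined by a double bond. Round the ring run C8, C4, C6, C1, N5 and N9, and N9 closes back onto C8. C4 and C6 carry the carbon-carbon double bond of the ring.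

What sits at the reacting atoms? C8 is a stereocentre: it bears a methyl group and one hydrogen. C4 bears one hydrogen. C6 bears no hydrogen; its substituent is a dioxolane ring, a five-membered ring with two oxygen atoms, joined through the carbon between those oxygens. C1 is a methylene group between C6 and N5. N5 and N9 bear nothing beyond their ring bonds.

Which bonds break? C8-N9 breaks, and C1-N5 breaks. These two bonds are all that tie the nitrogen pair to the carbon chain. The pair leaves as one molecule, `[N:5]#[N:9]`, and N5-N9 becomes its triple bond.

What is new in the carbon product? `C/[CH:8]=[CH:4]\[C:6](C1OCCO1)=[CH2:1]` is an open chain in which C8-C4 rises to a double bond, C6-C1 rises to a double bond, and C4-C6 drops to a single bond. C1 is now a methylene end. C8 is a stereocentre no longer, and across C8-C4 its methyl group and C6 stand cis as drawn.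

Gas phase, electronic energies, barriers from the reactant at its lowest located minimum; the geometries come from B3LYP-D3(BJ)/def2-SVP.

This step's barrier is 14.5 kcal/mol at B3LYP/def2-SVP and 14.4 kcal/mol at B3LYP-D3(BJ)/def2-SVP: it moves by -0.1 kcal/mol.

In its class, 326 steps computed alike, the same change comes to -0.2 kcal/mol in the median and to between -0.8 kcal/mol and +0.4 kcal/mol in eight of ten: this step lies inside that span.

The class's median move, -0.2 kcal/mol, is small: what counts on a next step of this class computed alike is the allowance: the barrier at B3LYP/def2-SVP with the median added came within 0.6 kcal/mol of the barrier at B3LYP-D3(BJ)/def2-SVP in eight of ten or more of these steps.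

For this step too the sum came within the allowance: 14.3 kcal/mol, 0.1 kcal/mol from its barrier at B3LYP-D3(BJ)/def2-SVP.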